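Reactant end of the path, every bond still as drawn. The step in full: `[H]/[N:1]=[C:7](/CC)O[CH:2](C)[CH2:6][NH2:8]>>CC[C:7]1([NH2:1])O[CH:2]1C.[NH:8]=[CH2:6]`. One molecule goes in, `[H]/N=C(/CC)OC(C)CN`, and two come out, `CCC1(N)OC1C` and `C=N`.

Reading the reactant along its chain: C7 carries the ethyl group, a double bond to N1 and the oxygen that links it to C2. N1 holds one hydrogen. C2 carries a methyl group and one hydrogen, and it is bonded to C6, a methylene carbon. C6 holds the amino nitrogen N8, and H8 is one of the two hydrogens on N8.

Now the product side. C2 and C7 are joined directly, and with the oxygen between them they close a three-membered ring. N1 is an amino group on C7, and it now holds the former H8. C6 and N8 have left as the small molecule with a carbon-nitrogen double bond.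

The list of changes, read off the drawings: C2-C7 forms and N1-H8 forms; C2-C6 breaks and N8-H8 breaks; C6-N8 rises to a double bond and C7-N1 drops to a single bond. Going round the reacting atoms, C2, C7, N1, H8, N8, C6, the transition state has a ring of six atoms.

Three things are open. Where on the path does the transition state lie? How high does it stand? Do the bonds change together or one after the other?

Conventions for these notes: barriers are counted from the minimum at the reactant end of the path; unless something else is named they are given in electronic energy, in the gas phase, at B3LYP-D3(BJ)/def2-SVP. Bond orders are Wiberg bond orders in the IAO basis and charges are IAO charges.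

Now the path. On the climb, keep an eye on four bonds: the two new ones at C7 and at N1, and the two old ones at C2 and at N8. 23% into the stretch of the path in which the bonds change, the electronic energy at B3LYP-D3(BJ)/def2-SVP in the gas phase stands at 41.2 kcal/mol above the minimum at the reactant end of the path; C2-C7 is 2.13 Å long (bond order 0.06), N1-H8 is 1.89 Å long (0.07), C2-C6 is 1.95 Å long (0.78), N8-H8 is 1.02 Å long (0.85).

Next, the saddle point itself. The transition state comes at 65% of the stretch of the path in which the bonds change, and judged by how far the bond changes have come, the transition state is central. The climb to it comes out as a 69.7 kcal/mol barrier in electronic energy above the minimum at the reactant end of the path at B3LYP-D3(BJ)/def2-SVP in the gas phase. Beside that barrier stands a 75.5 kcal/mol barrier in electronic energy above the minimum at the reactant end of the path at ωB97M-V/def2-TZVP//B3LYP-D3(BJ)/def2-SVP in the gas phase.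

And the bonds, together or one after the other? Along the path the bonds change in one stage, and along the path N8-H8 and C2-C7 change together. C2-C7, N1-H8 and N8-H8 are about equally far along at the transition state. The marks for the two bonds at C2: C2-C6 reaches half of its change at 57% of the stretch of the path in which the bonds change, and C2-C7 reaches half of its change at 66% of that stretch. The marks for the two bonds at H8: N8-H8 reaches half of its change at 65% of that stretch, and N1-H8 reaches half of its change at 66% of that stretch.

Then the same four bonds once more, on the product side of the saddle point. 99% into the stretch of the path in which the bonds change, the electronic energy at B3LYP-D3(BJ)/def2-SVP in the gas phase stands at 46.6 kcal/mol above the minimum at the reactant end of the path; C2-C7 is 1.57 Å long (bond order 0.85), N1-H8 is 1.03 Å long (0.83), C2-C6 is 2.50 Å long (0.05), N8-H8 is 1.84 Å long (0.08). The point at 99% of that stretch is not the path's end: its energy stands 14.0 kcal/mol above the minimum at the product end of the path. The whole step carries a 32.6 kcal/mol reaction energy in electronic energy between the minima at the two ends of the path at B3LYP-D3(BJ)/def2-SVP in the gas phase.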